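Which bonds change when ethane adds across the carbon-oxygen double bond of a nitro-bearing acid, and how far does the barrier of such a step depend on the calculation behind it?

Let us look at the groups around the reacting atoms in the reaction as drawn: `C[CH3:1].O=[N+]([O-])[C:9](O)=[O:2]>>C[CH2:1][C:9](O)([N+](=O)[O-])[OH:2]`. A class means here the same pattern of bonds that form, break or change their order, between the same elements; its members are steps of two public data sets, computed anew.

On one side stands ethane, `C[CH3:1]`, a neutral molecule with single bonds throughout. Its carbon C1 carries H1, two other hydrogens and a methyl group. On the other side stands `[O:2]=[C:9](O)[N+](=O)[O-]`, a carboxylic acid whose carbon C9 bears a nitro group. Three groups sit on C9: the hydroxyl group, the nitro group, bonded through its nitrogen, and the doubly bonded oxygen O2. C9 carries no hydrogen, and O2 is bonded to C9 alone. The nitrogen of the nitro group has a formal plus charge and one of its oxygens a formal minus charge, so the acid is neutral overall. Neither molecule contains a ring.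

Now the changes, all in the same step. C1-H1 breaks, and H1-O2 forms, so H1 passes from the ethane carbon to the oxygen. C1-C9 forms, a new carbon-carbon bond between the two molecules. C9-O2 drops to a single bond. At the saddle point the reacting atoms C1, H1, O2 and C9 form a ring of four atoms. The product is `C[CH2:1][C:9](O)([OH:2])[N+](=O)[O-]`: C9 now bears an ethyl group through C1, and O2 has become a second hydroxyl group beside the original one and the nitro group.

On geometries from B3LYP-D3(BJ)/def2-SVP throughout: electronic energies in the gas phase, with barriers from the separated molecules. This step's barrier reads 72.7 kcal/mol at M06-2X/def2-TZVP and 73.8 kcal/mol at ωB97M-V/def2-TZVP, a move by +1.1 kcal/mol. Over 89 steps of the class, computed alike, that change has a median of +0.6 kcal/mol; its middle eight tenths run from -0.9 kcal/mol to +1.2 kcal/mol: this step lies inside that span. A next step of this class computed alike: its barrier at M06-2X/def2-TZVP plus the class's median, give or take 1.5 kcal/mol, is what to expect at ωB97M-V/def2-TZVP: it held in eight of ten or more of these steps. This step's own sum, 73.3 kcal/mol, misses its barrier at ωB97M-V/def2-TZVP by 0.5 kcal/mol: within the allowance; taken as it is, the barrier at M06-2X/def2-TZVP misses that at ωB97M-V/def2-TZVP by 1.1 kcal/mol; this step is one of the 89 steps counted.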